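Both reactants, `O=[C:8]1[CH:3]=[C:9](Cl)[C@H:2]1c1ccco1` and `O=[C:8]1[CH:3]=[C:9](Cl)[C@H:2]1Oc1ccccc1`, are built on the same four-membered ring. C8 carries the carbonyl oxygen, C3 and C9 share the ring double bond, C9 bears the chlorine, and C2 links C9 back to C8. The two molecules differ in one group, and that group stands on C2: in the 2-furyl member a carbon of the furan ring is bonded to C2, while in the phenoxy member the oxygen of the phenoxy group is bonded there. The products as drawn are `O=[C:8]=[CH:3]/[C:9](Cl)=[CH:2]\c1ccco1` and `O=[C:8]=[CH:3]/[C:9](Cl)=[CH:2]\Oc1ccccc1`, open chains with a ketene end at C8. Reading across the arrow, C8-C2 breaks, C8-C3 rises to a double bond, C9-C2 rises to a double bond, and C3-C9 drops to a single bond. The varied group therefore sits directly on an atom that loses a bond.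

The drawings leave several matters open. How high is the barrier to this ring opening in each member? What happens at the two ends of the breaking bond at each transition state? Where along the path does each transition state stand, and where does each opening end?

Throughout, energies are given in electronic energy at ωB97M-V/def2-TZVP//B3LYP-D3(BJ)/def2-SVP in the gas phase, unless something else is named, and a barrier is counted from the minimum at the reactant end of the path. Exchanging the group on C2 has a direct effect on the barrier: going from the phenoxy member to the 2-furyl member lowers the barrier in electronic energy above the minimum at the reactant end of the path at ωB97M-V/def2-TZVP//B3LYP-D3(BJ)/def2-SVP in the gas phase by 5.8 kcal/mol, from 32.8 kcal/mol to 27.0 kcal/mol.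

The two transition states come next, and by bond order is meant the Wiberg bond order in the IAO basis, by charge the IAO charge, at B3LYP-D3(BJ)/def2-SVP. The varied group stands on C2. The bond to ask about next is C8-C2. How long is that bond at the transition state, and what charge sits on its carbonyl end? The two members are about the same in the C8-C2 distance and the charge on C8, all at the transition state. What, then, of C2, the atom that carries the group? The charge on C2 at the transition state of the phenoxy member, -0.05 e, is more positive than that at the transition state of the 2-furyl member, -0.25 e. Along the path, the transition state of the 2-furyl member is late, while the transition state of the phenoxy member is central.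

Where does each opening end? The reaction energy in electronic energy between the minima at the two ends of the path at ωB97M-V/def2-TZVP//B3LYP-D3(BJ)/def2-SVP in the gas phase for the phenoxy member, -3.6 kcal/mol, and that for the 2-furyl member, -2.7 kcal/mol, are about the same.

A second pair of barriers allows the reader to judge how far the effect hangs on the method. The phenoxy member has a barrier of 29.2 kcal/mol in electronic energy above the minimum at the reactant end of the path at B3LYP-D3(BJ)/def2-SVP in the gas phase for the phenoxy member. The 2-furyl member has a barrier of 22.4 kcal/mol in electronic energy above the minimum at the reactant end of the path at B3LYP-D3(BJ)/def2-SVP in the gas phase for the 2-furyl member.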